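In `C[N:4](C)CC1CC1` the nitrogen N4 carries two methyl groups and a cyclopropylmethyl group. In `C=C[CH2:9][Cl:5]` the methylene carbon C9 stands between a vinyl group and Cl5. Drawn in full, the step is `C[N:4](C)CC1CC1.C=C[CH2:9][Cl:5]>>C=C[CH2:9][N+:4](C)(C)CC1CC1.[Cl-:5]`. N4-C9 forms and C9-Cl5 breaks in the same step. N4 then has four carbon neighbours and a formal positive charge. Cl5 is lost as chloride, with a formal negative charge.

The step drawn here, read from left to right, is a Menshutkin reaction (an amine with an alkyl halide).

How high should the barrier be? The forecaster reasoned that the double bond next to C9 would conjugate with the developing p orbital at the saddle point. It expected this to lower the barrier against that of an unactivated primary chloride. The two methyl groups and the primary cyclopropylmethyl group should leave the nitrogen lone pair open to attack. The forecaster judged chloride a moderate leaving group, and it reasoned that this would set the height of the barrier.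

Where should the step end? The forecaster reasoned that turning neutral molecules into ions would call for a polar medium. It expected the strong new carbon-nitrogen bond and the solvated ions to put the products below the reactants. It also expected chloride to lack specific help from the medium.

With the structures read, the first question is the height of the saddle point. For the energies that follow, barriers are counted from the separated molecules; the geometries were optimised in that medium too; unless something else is named they are given in electronic energy, in a conductor-like polarizable continuum model of acetonitrile, at ωB97M-V/def2-TZVP//B3LYP-D3(BJ)/ma-def2-SVP (with p functions on hydrogen). The calculation arrives at a barrier of 11.5 kcal/mol in electronic energy above the separated molecules at ωB97M-V/def2-TZVP//B3LYP-D3(BJ)/ma-def2-SVP (with p functions on hydrogen) in a conductor-like polarizable continuum model of acetonitrile. The blind forecast of 21.0 kcal/mol for the barrier in electronic energy above the separated molecules at ωB97M-V/def2-TZVP//B3LYP-D3(BJ)/ma-def2-SVP (with p functions on hydrogen) in a conductor-like polarizable continuum model of acetonitrile lies 9.5 kcal/mol over the calculated value.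

What do other levels make of the same saddle point? On the geometries optimised at B3LYP-D3(BJ)/ma-def2-SVP (with p functions on hydrogen), the saddle point's and those of the minima on both sides, the barrier in electronic energy above the separated molecules in a conductor-like polarizable continuum model of acetonitrile comes to 2.7 kcal/mol at B3LYP-D3(BJ)/ma-def2-SVP (with p functions on hydrogen), 11.6 kcal/mol at M06-2X/def2-TZVP, 9.5 kcal/mol at PBE0-D3(BJ)/def2-TZVP, 10.6 kcal/mol at ωB97X-D/def2-TZVP and 11.5 kcal/mol at ωB97M-V/def2-TZVP.

What does the surrounding medium contribute to the barrier? Three media can be compared on one set of geometries. Going from the gas phase to a conductor-like polarizable continuum model of dichloromethane at B3LYP-D3(BJ)/ma-def2-SVP (with p functions on hydrogen), both on the geometries optimised in a conductor-like polarizable continuum model of acetonitrile, in electronic energy, lowers the barrier, counted from the separated molecules, by 6.3 kcal/mol. Turning to the next medium, going from the gas phase to a conductor-like polarizable continuum model of acetonitrile at B3LYP-D3(BJ)/ma-def2-SVP (with p functions on hydrogen), both on the geometries optimised in a conductor-like polarizable continuum model of acetonitrile, in electronic energy, lowers the barrier, counted from the separated molecules, by 7.1 kcal/mol. With the third, going from the gas phase to a conductor-like polarizable continuum model of water at B3LYP-D3(BJ)/ma-def2-SVP (with p functions on hydrogen), both on the geometries optimised in a conductor-like polarizable continuum model of acetonitrile, in electronic energy, lowers the barrier, counted from the separated molecules, by 7.3 kcal/mol.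

That settles the barrier, and the remaining question is where the step leads. The path ends with a reaction energy of -24.5 kcal/mol in electronic energy between the minima at the two ends of the path at ωB97M-V/def2-TZVP//B3LYP-D3(BJ)/ma-def2-SVP (with p functions on hydrogen) in a conductor-like polarizable continuum model of acetonitrile. The calculation also has a reaction energy of -28.9 kcal/mol in electronic energy between the minima at the two ends of the path at B3LYP-D3(BJ)/ma-def2-SVP (with p functions on hydrogen) in a conductor-like polarizable continuum model of acetonitrile. The third figure is a reaction energy of -19.0 kcal/mol in electronic energy between the separate, relaxed molecules of the two sides at ωB97M-V/def2-TZVP//B3LYP-D3(BJ)/ma-def2-SVP (with p functions on hydrogen) in a conductor-like polarizable continuum model of acetonitrile. The blind forecast of -6.0 kcal/mol for the reaction energy in electronic energy between the separate, relaxed molecules of the two sides at ωB97M-V/def2-TZVP//B3LYP-D3(BJ)/ma-def2-SVP (with p functions on hydrogen) in a conductor-like polarizable continuum model of acetonitrile lies 13.0 kcal/mol over the calculated value.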